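Which bonds have to be made and broken in `C[C:8](=[O:3])[C@H:6](C1CCCC1)[SiH3:7]>>C/[C:8]([O:3][SiH3:7])=[CH:6]\C1CCCC1`?

Take them by their labels on the drawing: Si7-O3 forms and Si7-C6 breaks. As drawn, from left to right, this step is a 1,3-shift of a silyl group from carbon to oxygen.

On the left stands a ketone. Its carbonyl carbon, C8, carries a methyl group, has a double bond to O3 and is singly bonded to C6. C6 is a stereocentre as drawn, and its four partners are C8, Si7, one hydrogen and a cyclopentyl ring, attached through one of its ring carbons. Si7 carries three hydrogens.

On the right stands a silyl enol ether. O3 lies between C8 and Si7, with a single bond to each, which means that C8-O3 drops to a single bond. C6-C8 rises to a double bond. C6 is an alkene carbon here, with three partners: C8, one hydrogen and the cyclopentyl ring. The double bond is drawn with a defined geometry: the methyl group on C8 and the cyclopentyl ring on C6 lie on the same side, and O3 and the hydrogen on C6 lie on the other.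

Electronic energies in the gas phase are used throughout; by reaction energy is meant the difference between the reactant and the product, each at its lowest located minimum; both levels are run on one set of geometries, from B3LYP-D3(BJ)/def2-SVP. From B3LYP-D3(BJ)/def2-SVP to B3LYP-D3(BJ)/def2-TZVP this step's reaction energy goes from -5.9 kcal/mol to -9.0 kcal/mol; the shift is -3.1 kcal/mol. In this class, with 203 steps counted, the shift has its median at -2.5 kcal/mol; -3.3 kcal/mol to -1.8 kcal/mol holds eight of ten; this step, one of those counted, lies inside that span. On a further step of the class, take 2.5 kcal/mol off the value at B3LYP-D3(BJ)/def2-SVP, and the result estimates its reaction energy at B3LYP-D3(BJ)/def2-TZVP, allowing 0.8 kcal/mol (how far the span above reaches from its median); that margin is on the change of level alone. Applied to this step, the rule turns -5.9 kcal/mol into -8.4 kcal/mol (less 2.5 kcal/mol); the value computed at B3LYP-D3(BJ)/def2-TZVP is -9.0 kcal/mol; the difference, 0.6 kcal/mol, is inside the margin.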